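The bonds to be made in `CC(C)(C)/[CH:1]=[CH:4]/[CH:3]=[CH2:9].FC(F)[CH:5]=[O:6]>>CC(C)(C)[C@H:1]1[CH:4]=[CH:3][CH2:9][C@@H:5](C(F)F)[O:6]1` are C9-C5 and C1-O6. C9, the methylene end of the diene, forms a new bond to the carbonyl carbon C5, and C1, the carbon that carries the tert-butyl group, forms a new bond to the carbonyl oxygen O6. No bond breaks outright. The drawn double bonds change instead: C9-C3 drops to a single bond, C4-C1 drops to a single bond, C5-O6 drops to a single bond, and C3-C4 rises to a double bond. The product is a six-membered ring running C1, C4, C3, C9, C5, O6, with the tert-butyl group on C1 and the difluoromethyl group on C5. The step drawn here, read from left to right, is a hetero-Diels-Alder reaction of a diene with a heterodienophile.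

The saddle point connecting these structures was located at B3LYP-D3(BJ)/def2-SVP. Its reacting atoms form a ring of six atoms, and its shape is endo, with the difluoromethyl group as the reference group. The minima on both sides were optimised at that level too, and every other level in this discussion is a single point on those geometries. Two questions are open. What happens to the barrier when the basis set changes and the functional stays? And what happens when both change?

The setting, unless another is named: electronic energy, B3LYP-D3(BJ)/def2-SVP, the gas phase, with a barrier measured from the separated molecules. Take the first question. Here the functional of the optimisation stays and the basis set alone changes. In electronic energy in the gas phase, the change from B3LYP-D3(BJ)/def2-SVP to B3LYP-D3(BJ)/def2-TZVP//B3LYP-D3(BJ)/def2-SVP raises the barrier, counted from the separated molecules, by 5.0 kcal/mol. The second single point changes functional and basis set in one move. In electronic energy in the gas phase, the change from B3LYP-D3(BJ)/def2-SVP to ωB97X-D/6-311+G(d,p)//B3LYP-D3(BJ)/def2-SVP raises the barrier, counted from the separated molecules, by 6.2 kcal/mol.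

These shifts describe this one saddle point and carry no statement on which level stands nearest to the truth. The barriers themselves come in the same order of levels. The level of the optimisation yields a 9.3 kcal/mol barrier at B3LYP-D3(BJ)/def2-SVP in the gas phase, in electronic energy, above the separated molecules. The single point with the new basis set alone gives a 14.3 kcal/mol barrier at B3LYP-D3(BJ)/def2-TZVP//B3LYP-D3(BJ)/def2-SVP in the gas phase, in electronic energy, above the separated molecules. The single point with both changes comes to a 15.5 kcal/mol barrier at ωB97X-D/6-311+G(d,p)//B3LYP-D3(BJ)/def2-SVP in the gas phase, in electronic energy, above the separated molecules.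

The step as a whole carries an energy of its own, and that too is a number at some level. For the level of the optimisation, the calculation finds a reaction energy of -35.7 kcal/mol at B3LYP-D3(BJ)/def2-SVP in the gas phase, in electronic energy, between the separate, relaxed molecules of the two sides. The first single point yields a reaction energy of -26.9 kcal/mol at B3LYP-D3(BJ)/def2-TZVP//B3LYP-D3(BJ)/def2-SVP in the gas phase, in electronic energy, between the separate, relaxed molecules of the two sides. The second single point comes to a reaction energy of -34.7 kcal/mol at ωB97X-D/6-311+G(d,p)//B3LYP-D3(BJ)/def2-SVP in the gas phase, in electronic energy, between the separate, relaxed molecules of the two sides.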